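`C/[CH:9]=[CH:2]/[CH:3]=[CH:5]/Cl.Fc1cc(F)cc(C[CH:4]=[O:6])c1`

The question is which number "the barrier" of this step stands for, given that its starting point and its level of theory can both be chosen.

The ring of six atoms in which the bonds change runs C9, C2, C3, C5, C4, O6 in the step `C/[CH:9]=[CH:2]/[CH:3]=[CH:5]/Cl.Fc1cc(F)cc(C[CH:4]=[O:6])c1>>C[C@H:9]1[CH:2]=[CH:3][C@@H:5](Cl)[C@@H:4](Cc2cc(F)cc(F)c2)[O:6]1`. As drawn, from left to right, this step is a hetero-Diels-Alder reaction of a diene with a heterodienophile. The transition state of this ring is endo. In the diene, C9 carries the methyl group and C5 carries the chlorine; C4 is the carbonyl carbon of the second reactant and O6 is its oxygen. Two bonds form, C5-C4 and C9-O6. As drawn, C5-C3 drops to a single bond, C2-C9 drops to a single bond, C4-O6 drops to a single bond and C3-C2 rises to a double bond.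

Three questions are open. How high does the saddle point of this ring lie? From which starting point is that height counted? What becomes of the number when the same geometries go to other levels?

Here the level is ωB97M-V/def2-TZVP//B3LYP-D3(BJ)/def2-SVP in the gas phase, energies are told in electronic energy and a barrier is measured from the separated molecules, save where something else is named. The calculation finds a barrier that comes to 19.0 kcal/mol in electronic energy above the separated molecules at ωB97M-V/def2-TZVP//B3LYP-D3(BJ)/def2-SVP in the gas phase.

A second starting point is the complex that the two reactants form. From there the same saddle point carries a barrier that comes to 25.2 kcal/mol in electronic energy above the complex of the two partners at ωB97M-V/def2-TZVP//B3LYP-D3(BJ)/def2-SVP in the gas phase. The distance between the two zeros comes next. Counted from the complex of the two partners the barrier in electronic energy at B3LYP-D3(BJ)/def2-SVP in the gas phase is 9.6 kcal/mol higher than counted from the separated molecules. One caution: in a basis of this size each partner borrows the other's basis functions once the two are close, which lowers the complex and the transition state by a few kcal/mol against the separated molecules (basis-set superposition).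

Now the level of theory. The geometries stay as they are, and the energies are taken anew. With the saddle point and the minima on both sides kept as optimised at B3LYP-D3(BJ)/def2-SVP, the barrier in electronic energy above the separated molecules in the gas phase comes to 11.8 kcal/mol at B3LYP-D3(BJ)/def2-SVP, 12.0 kcal/mol at B3LYP-D3(BJ)/6-31G(d), 16.7 kcal/mol at M06-2X/6-311+G(d,p), 15.4 kcal/mol at M06-2X/6-31G(d) and 19.0 kcal/mol at ωB97M-V/def2-TZVP. Three of these values can be set against the value at the level of the geometries. With B3LYP-D3(BJ)/def2-SVP as the reference, B3LYP-D3(BJ)/6-31G(d)//B3LYP-D3(BJ)/def2-SVP moves the barrier, counted from the separated molecules, by no more than 0.2 kcal/mol, in electronic energy in the gas phase: the two values count as about the same. In the second comparison, with B3LYP-D3(BJ)/def2-SVP as the reference, M06-2X/6-31G(d)//B3LYP-D3(BJ)/def2-SVP gives a barrier, counted from the separated molecules, that is 3.6 kcal/mol higher, in electronic energy in the gas phase. In the third, with B3LYP-D3(BJ)/def2-SVP as the reference, M06-2X/6-311+G(d,p)//B3LYP-D3(BJ)/def2-SVP gives a barrier, counted from the separated molecules, that is 4.9 kcal/mol higher, in electronic energy in the gas phase.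

Where does the step lead? The path ends with a -18.3 kcal/mol reaction energy in electronic energy between the minima at the two ends of the path at ωB97M-V/def2-TZVP//B3LYP-D3(BJ)/def2-SVP in the gas phase. The step shows a -14.9 kcal/mol reaction energy in electronic energy between the minima at the two ends of the path at B3LYP-D3(BJ)/def2-SVP in the gas phase.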